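If the fluoro group on this aldehyde is replaced by an oxazol-2-yl group, what happens to the barrier of its reaction with the methoxyfuran?

Let us start with what is drawn, taking the fluoro member as our example: `CO[c:1]1[cH:8][cH:7]o[cH:4]1.FC[CH:5]=[O:6]>>CO[C:1]1=[CH:8][C@@H:7]2O[C@H:4]1[O:6][C@H:5]2CF`. The methoxy group sits on C1 of the furan, next to C4, and C4 is one of the two ring carbons that gain a bond. Two bonds form, C7-C5 and C4-O6, and C5-O6 drops to a single bond while C8-C1 rises to a double bond. The aldehyde of the other member is `[O:6]=[CH:5]Cc1ncco1`, and the furan stays the same. The change therefore sits on the carbon next to C5, one atom away from a reacting atom: a fluorine there in one member, a five-membered oxazole ring in the other.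

From the structures alone, one would reason as follows. The forecaster reasoned that the barrier would depend mostly on how low the empty orbital of the aldehyde lay. It reasoned that fluorine would pull electron density from the carbonyl more strongly than the oxazole ring. The forecaster expected the fluoro member to have the lower barrier. It judged that one group so placed should give a real but moderate gap.

Now to the energies: what follows is electronic energy at ωB97M-V/def2-TZVP on geometries from B3LYP-D3(BJ)/def2-SVP in the gas phase, with each barrier counted from the separated molecules, wherever nothing else is named. Each member's transition state is the exo one; the endo paths are not compared here. On which member comes out below the other, the blind forecast that the fluoro member would have the lower barrier holds: the barrier in electronic energy above the separated molecules at ωB97M-V/def2-TZVP//B3LYP-D3(BJ)/def2-SVP in the gas phase for the fluoro member, 20.9 kcal/mol, is lower than that for the oxazol-2-yl member, 22.8 kcal/mol. The blind forecast of 2.0 kcal/mol for the gap by which the fluoro member would lie below the other, both barriers taken in electronic energy above the separated molecules at ωB97M-V/def2-TZVP//B3LYP-D3(BJ)/def2-SVP in the gas phase, came out 0.1 kcal/mol too large, which counts as a hit. In the calculation, the barrier in electronic energy above the separated molecules at ωB97M-V/def2-TZVP//B3LYP-D3(BJ)/def2-SVP in the gas phase of the oxazol-2-yl member lies 1.9 kcal/mol above that of the fluoro member.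

Next, look inside the two transition states, where the reacting atoms form a ring of six. The new group stands on the carbon bonded to C5. The bond to ask about is therefore C7-C5, and then its partner C4-O6. One note on the terms: charges are IAO charges and bond orders are Wiberg bond orders in the IAO basis, at B3LYP-D3(BJ)/def2-SVP. At the transition state of the fluoro member, C7-C5 is further along than C4-O6, and C7-C5 is further along than C4-O6 at the transition state of the oxazol-2-yl member. Along the path, the transition state is central in both members. Turning to the reacting atoms and the bonds as a whole, the two members are about the same in the mean share of their change in bond order that the two forming bonds have made, the charge on C7, the charge on C4, the charge on C5, the charge on O6 and the synchronicity, all at the transition state.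

The step ends at the bridged product, drawn for the fluoro member as `COC1=C[C@@H]2O[C@H]1O[C@H]2CF`. At that end, the reaction energy in electronic energy between the separate, relaxed molecules of the two sides at ωB97M-V/def2-TZVP//B3LYP-D3(BJ)/def2-SVP in the gas phase for the fluoro member, -7.5 kcal/mol, and that for the oxazol-2-yl member, -7.4 kcal/mol, are about the same.

For comparison, the barrier in electronic energy above the separated molecules at B3LYP-D3(BJ)/def2-SVP in the gas phase for the fluoro member, 18.1 kcal/mol, is lower than that for the oxazol-2-yl member, 20.7 kcal/mol.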